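`CO[c:5]1o[cH:7][cH:3][cH:4]1.N#C[C:2]#[C:6]C#N>>CO[C@:5]12O[C@H:7]([CH:3]=[CH:4]1)[C:6](C#N)=[C:2]2C#N`

`CC[c:5]1o[cH:7][cH:3][cH:4]1.N#C[C:2]#[C:6]C#N>>CC[C@:5]12O[C@H:7]([CH:3]=[CH:4]1)[C:6](C#N)=[C:2]2C#N`

One class holds both reactions shown: taken from left to right as drawn, either one is a Diels-Alder reaction with an alkyne as the dienophile.

One group separates the two structures: the methoxy member has a methoxy group on C5 where the ethyl member has an ethyl group. On the left-hand side of each reaction stand two molecules: a furan ring, made up of C5, C7, C3, C4 and the ring oxygen, with that group on C5; and an alkyne whose triple bond C2-C6 carries a cyano group at each end. On the right-hand side stands one bicyclic molecule. For both members, the right-hand side has two bonds that the left-hand side lacks: C5-C2 forms and C7-C6 forms, which closes a ring of six atoms, C5, C2, C6, C7, C3 and C4, bridged by the ring oxygen between C5 and C7. No bond is gone outright. C2-C6 is a double bond on the right-hand side, C5-C4 and C3-C7 each drop to a single bond, and C4-C3 rises to a double bond. On each side the changed group is attached directly to C5, an atom of the new bond C5-C2, and the ring oxygen stands between C5 and C7, an atom of the new bond C7-C6.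

Two reaction energies within 1.0 kcal/mol of each other are too close to call; otherwise the more negative one is named as the lower; a reaction energy is, for both members, the difference between the separate, relaxed molecules of the two sides, left-hand side subtracted from right-hand side; what is compared throughout is the reaction energy at B3LYP-D3(BJ)/def2-SVP in the gas phase; the four numbers rest on the structures optimised at B3LYP-D3(BJ)/def2-SVP, on which the harmonic frequencies are computed at the same level; in the free energies the temperature is 298.15 K and each molecule is an ideal gas at 1 atm; where two molecules become one, the free motion of two is traded for vibration in one, and the entropy so lost puts the reaction energy in free energy above the electronic one.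

The reaction energies in electronic energy are -18.6 kcal/mol (the methoxy member) and -17.2 kcal/mol (the ethyl member); the difference comes to 1.4 kcal/mol, and the lower value belongs to the methoxy member.

The methoxy member has a reaction energy of -4.4 kcal/mol in free energy, the ethyl member one of -2.4 kcal/mol: the methoxy member is lower in reaction energy by 2.0 kcal/mol.

On paper, the ethyl member's reaction forwards and the methoxy member's backwards add up to an exchange, whose energy is the ethyl member's reaction energy less the methoxy member's.

The shifts from electronic energy to free energy are +14.2 kcal/mol (the methoxy member) and +14.8 kcal/mol (the ethyl member); the difference was +1.4 kcal/mol and becomes +2.0 kcal/mol: a change of 0.6 kcal/mol.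

From 89 reactions of this class 67 pairs were formed and counted: signs aside, the median is 16.5 kcal/mol for a reaction energy's shift and 0.4 kcal/mol for a difference's change, and 0.6 kcal/mol bounds the change in eight pairs out of ten; a lower member can be named in electronic energy in 53 pairs: in free energy the same member is lower in 51, the other in none, and the call is too close in 2; that count includes this pair.

If the pair is a new one of this class, the difference in free energy can be put equal to the one in electronic energy, a rule that is off by 0.6 kcal/mol or less eight times out of ten; of the 53 ranked pairs the ranking survives in 51; the 0.4 kcal/mol of a difference compares with 16.5 kcal/mol for a reaction energy on its own: at least double; agreement between the two settings is counted; the accuracy of the harmonic treatment is a separate matter.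

This pair: a change of 0.6 kcal/mol in the difference, within the 0.6 kcal/mol that covers eight pairs in ten; the ranking is the same both times: the methoxy member lies lower in electronic energy and in free energy.

How often such an estimate holds was counted on some computed cases of the class; for further cases it may hold less often.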